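What did the forecaster have in hand, and what was withheld? It had the drawn structures, the list of bonds that change, and the questions to be answered. It had no energy, no length and no bond order from any calculation. The reaction is `CC(C)[C:6](=O)[NH:7][CH:4](C)C>>C[C:4](C)=[NH:7].CC(C)[CH:6]=O`. The reactant `C[CH:4](C)[NH:7][C:6](=O)C(C)C` is an amide whose nitrogen N7 sits between the carbonyl carbon C6 and the carbon C4, and C4 carries two methyl groups and the hydrogen H4. On the product side stand two molecules, `C[C:4](C)=[NH:7]` and `CC(C)[CH:6]=O`. Between the two drawings C6-H4 forms, C4-H4 breaks, N7-C6 breaks, and C4-N7 rises to a double bond. The reacting atoms H4, C4, N7 and C6 form a ring of four atoms at the transition state.

How would one get from that to a barrier? The forecaster reasoned that the amide bond N7-C6 is an especially strong one and that its extra stabilisation would be given up at the transition state. It thought that a hydrogen bridging two carbons in so small a ring could not line up with them. The forecaster judged the two methyl groups on C4 to be a slight help and the isopropyl group on C6 a spectator. From these considerations it expected a barrier of the kind it associated with four-centre hydrogen transfers.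

And the look of the transition state? The forecaster argued that the amide stabilisation would have to be dismantled before the imine could appear, so the saddle point should be late. It expected C4-H4 to be clearly stretched there, and it expected C6-H4 to be forming but longer than in the aldehyde.

The RGD1 data set gives the saddle point and the energies: electronic energies at B3LYP-D3/TZVP in the gas phase, each side as the set optimised it, each molecule on its own. Ours, on the set's geometries, are the bond orders (Wiberg, IAO basis) and the IAO charges, at B3LYP-D3(BJ)/def2-SVP. The set assigned the saddle point to this reaction with a trained classifier, and it reports no path followed from it at a DFT level.

What has to be known before anything else is where H4 sits between its two carbons. On the side of the new bond, the optimised saddle point has C6-H4 measuring 1.30 Å at the transition state. The forecast of 1.35 Å for C6-H4 is 0.05 Å longer than the calculated value and counts as a hit. The old bond to H4 is the next distance to ask for, and the same structure shows C4-H4 measuring 1.67 Å. On this second distance: the forecast of 1.45 Å for C4-H4 is 0.22 Å shorter than the calculated value.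

How much bonding goes with these distances? The bond orders show C6-H4 with a bond order of 0.56 and C4-H4 with a bond order of 0.25. The amide bond is the third one to check, and here the saddle point has N7-C6 measuring 1.62 Å and N7-C6 with a bond order of 0.72. The bond between C4 and N7 appears as C4-N7 with a bond order of 1.22.

A bond order alone does not tell how far a bond has come; for that one needs its share of the whole change between reactant and product. For the two bonds to H4: C6-H4 has made 62% of its change in bond order, and C4-H4 has made 73% of its change in bond order. For the amide bond, N7-C6 has made 41% of its change in bond order. C6-H4 is further along than N7-C6 at the transition state, and at the transition state, N7-C6 is less advanced than C4-H4. Averaged, the three forming and breaking bonds have made 59% of their change in bond order on average at the transition state, and the spread among them is expressed by a synchronicity of 0.85 at the transition state. Where does that place the saddle point? The blind forecast that the transition state would be late does not hold: the saddle point is central.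

Only the energies remain. How do the two sides stand to each other? The data set's energies yield a 33.1 kcal/mol reaction energy. For the back reaction there is a reverse barrier above the separate products that comes to 49.3 kcal/mol. How high, finally, is the climb in the forward direction? The calculation gives an 82.5 kcal/mol barrier above the reactant. Against this number, the blind forecast of 75.0 kcal/mol for the barrier lies 7.5 kcal/mol under the calculated value.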